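What can anyone say who has only the drawing `[NH:5]=[NH:1].C[C:4](c1c(F)c(F)c(F)c(F)c1F)=[O:9]>>C[C@@H:4](c1c(F)c(F)c(F)c(F)c1F)[OH:9].[N:5]#[N:1]` in front of them? The forecaster thought of the hydrogen bound for carbon before anything else. It reasoned that H5 would have to carry hydride-like character from a weak donor on its way from N5 to C4, and that this transfer would set the barrier.

As drawn, from left to right, this step is a transfer of two hydrogens from cis-diimide to a carbonyl group. Partner A is `[NH:5]=[NH:1]`, which bears N1, H5, N5 and H1, and partner B is `C[C:4](=[O:9])c1c(F)c(F)c(F)c(F)c1F`, which bears C4 and O9. The drawing itself settles some things. Two bonds form, H5-C4 and H1-O9, and two break, H5-N5 and N1-H1. The C4-O9 double bond drops to a single bond, and the two nitrogens end as dinitrogen. C4 carries a methyl group and a pentafluorophenyl ring.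

The forecaster judged that ring strongly electron withdrawing. It expected C4 to be quite electrophilic. The forecaster reasoned that a ketone would still be a weaker acceptor than an alkene for this reagent. The barrier should then stand noticeably above that of a simple olefin reduction, though the fluorinated ring should lower it. The forecaster reasoned that a strongly downhill reaction would not have a late transition state. It expected the bond to carbon to be only partly developed, with H5-C4 still long and H5-N5 stretched. The forecaster concluded that the placement would be central overall.

Each of these claims needs a number, and each number needs a frame. For the energies, the frame is this: unless something else is named, an energy here is an electronic energy at ωB97M-V/def2-TZVP on geometries from B3LYP-D3(BJ)/def2-SVP in the gas phase, and a barrier is counted from the separated molecules. How much energy does the whole step release? The calculation assigns it a -70.1 kcal/mol reaction energy in electronic energy between the separate, relaxed molecules of the two sides at ωB97M-V/def2-TZVP//B3LYP-D3(BJ)/def2-SVP in the gas phase. How high is the climb on the way there? It comes out as a barrier of 5.2 kcal/mol in electronic energy above the separated molecules at ωB97M-V/def2-TZVP//B3LYP-D3(BJ)/def2-SVP in the gas phase. The blind forecast of 27.0 kcal/mol for the barrier in electronic energy above the separated molecules at ωB97M-V/def2-TZVP//B3LYP-D3(BJ)/def2-SVP in the gas phase was 21.8 kcal/mol too high.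

What lies behind that figure? Both molecules must change shape before they can react, and that has a price. The price starts with 10.3 kcal/mol of electronic energy to distort partner A into its transition-state shape at B3LYP-D3(BJ)/def2-SVP in the gas phase. Next comes 7.0 kcal/mol of electronic energy to distort partner B into its transition-state shape at B3LYP-D3(BJ)/def2-SVP in the gas phase. Set against these stands an electronic interaction energy of -23.1 kcal/mol between the two distorted partners at the transition state at B3LYP-D3(BJ)/def2-SVP in the gas phase. Which pair of orbitals faces the narrower gap? The gap from the HOMO of partner B to the LUMO of partner A at B3LYP-D3(BJ)/def2-SVP, 5.9 eV, is larger than the gap from the HOMO of partner A to the LUMO of partner B at B3LYP-D3(BJ)/def2-SVP, 4.4 eV.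

The geometry has to be checked bond by bond. What happens to the bond that H5 leaves? The optimised path carries it from an H5-N5 distance of 1.06 Å at the reactant end of the path to an H5-N5 distance of 1.16 Å at the transition state. The forecast of 1.26 Å for H5-N5 was 0.10 Å too long, which counts as a hit. And the bond that H5 is forming? The optimised structure shows an H5-C4 distance of 1.61 Å. The forecast of 1.50 Å for H5-C4 was 0.11 Å too short. What of the other hydrogen, H1? The same structure has an N1-H1 distance of 1.15 Å and an H1-O9 distance of 1.37 Å.

Distances alone leave open how much bonding has changed, and for that a definition is needed: by bond order is meant the Wiberg bond order in the IAO basis, by charge the IAO charge, at B3LYP-D3(BJ)/def2-SVP. Has charge moved between the molecules? Partner A has given up 0.21 e of charge at the transition state, and partner B has taken up 0.21 e of charge at the transition state. What has become of the two bonds between heavy atoms? The calculation has N5-N1 with a bond order of 2.23 at the transition state and C4-O9 with a bond order of 1.45. Does the path break into separate stages? The path has a single stage.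

How far has each changing bond come? H5-C4 stands at 20% of its change in bond order at the transition state, and H5-N5 stands at 22% of its change in bond order. For the other hydrogen, H1-O9 stands at 27% of its change in bond order, and N1-H1 stands at 27% of its change in bond order. Over all four, the four forming and breaking bonds have made 24% of their change in bond order on average. Where, then, does the transition state stand? The blind forecast that the transition state would be central does not hold: this is an early transition state.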